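The step as drawn is `c1cc(cc(CCSc2c3c([C@@H](CC3)NC[C:6]#[CH:4])ccc2)c1)OC.c1(ccc(cc1)C[N:7]=[N+:8]=[N-:9])F>>C1c2c(cccc2[C@@H](C1)NC[c:6]1[n:9][n:8][n:7]([cH:4]1)Cc1ccc(cc1)F)SCCc1cc(OC)ccc1`.

On the left, C4 is the terminal carbon of a triple bond and carries its one hydrogen. C6, the other carbon of that triple bond, carries a methylene group. That methylene is joined to a secondary amine nitrogen, and the nitrogen sits on a stereocentre of a fused ring system. The thioether sulfur and the methoxy group stand several bonds away from C4 and C6.

In the fluorobenzyl azide, N7 carries the benzylic methylene, and the fluorine stands para to that methylene on the benzene ring. N8 is the central nitrogen, with a formal positive charge. N9 is the terminal nitrogen, with a formal negative charge.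

What has to change between the two sides? In the product C4 is bonded to N7 and C6 to N9, so C4-N7 and C6-N9 are new bonds. The product holds a new five-membered ring. The reaction is a cycloaddition of an azide to a terminal alkyne that gives the 1,4-triazole. The neural network potential OrbMol v2 yielded both energies and geometries. The potential imitates ωB97M-V/def2-TZVPD. A small network trained on related steps at the potential's target DFT level corrected geometries and energies alike.

How close do the new partners stand at the transition state? The calculation finds lengths of 2.14 Å for C4-N7 and 2.17 Å for C6-N9 at the saddle. For comparison, the product structure has C4-N7 measuring 1.35 Å at the path's end and a C6-N9 distance of 1.36 Å at the product end of the path.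

How much bond is present at those distances? In what comes next, GFN2-xTB provided the Wiberg bond orders and the charges. The new links show a C4-N7 bond order of 0.25 at the saddle point and a C6-N9 bond order of 0.26.

And what of the multiple bonds drawn in the reactants? The triple bond of the substrate comes out with a C4-C6 bond order of 2.59 at the saddle point. The azide unit carries an N7-N8 bond order of 1.46 and an N8-N9 bond order of 2.08.

Which of the two molecules gives electrons at this saddle point? In the calculation, the substrate has given up electron density at the transition state, and the fluorobenzyl azide has taken up electron density at the transition state.

How large is the barrier? For the energies, values are gas-phase electronic energy, counted from the separated molecules. The calculation puts this step at a 16.3 kcal/mol barrier. One initial conformer underlies the barrier.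

Where does the step finish on the energy scale? The two sides are set apart by a reaction energy of -79.8 kcal/mol, between the separated, relaxed molecules of the two sides.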